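What happens to the atoms in `O=[C:5]=[C:3](Br)Br.[CH:8]#[CH:7]>>O=[C:5]1[C:3](Br)(Br)[CH:7]=[CH:8]1`, bond by bond?

The step drawn here, read from left to right, is a [2+2] cycloaddition of a ketene with an alkyne to a cyclobutenone.

Two bonds form, C3-C7 and C5-C8, and none breaks. C3-C5, the carbon-carbon double bond of the ketene, drops to a single bond, and C8-C7, the triple bond of the alkyne, becomes a double bond. The ketene has two carbons: C3 bears two bromine atoms, and C5 bears the oxygen through a double bond. The alkyne is acetylene, with one hydrogen on each of C7 and C8. The product has a four-membered ring, running C3, C5, C8, C7 and back to C3, in which the carbonyl carbon C5 stands beside the dibrominated carbon C3.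

As its zero a barrier has the separated molecules; every structure stays as optimised in the gas phase; a solvent model changes the energy alone; the barriers told here are electronic energies, all at B3LYP-D3(BJ)/def2-SVP. This step has a barrier of 18.9 kcal/mol in the gas phase and one of 15.5 kcal/mol in a conductor-like polarizable continuum model of acetonitrile; that makes a shift of -3.4 kcal/mol. Among the steps counted for the class, 80 in all, the barrier shifts by a median of -1.7 kcal/mol, in eight of ten steps by -3.2 kcal/mol to -0.4 kcal/mol; this step belongs to those counted and lies below that span. Turning to a further step of this class, take 1.7 kcal/mol off its barrier in the gas phase to estimate the one in the conductor-like model of acetonitrile; the margin on that is 1.5 kcal/mol, the farthest that the span runs from its median; such a margin leaves the continuum model's own error aside; the margin of this class is larger than half of its median shift (1.5 kcal/mol against 1.7 kcal/mol): in eight of ten counted steps the barrier shifts the same way, by -3.2 kcal/mol at one end and -0.4 kcal/mol at the other. Taking this step as the case, 18.9 kcal/mol less 1.7 kcal/mol is 17.2 kcal/mol, and the calculation in the conductor-like model of acetonitrile has 15.5 kcal/mol, a distance of 1.7 kcal/mol, outside the margin; had nothing been taken off, 3.4 kcal/mol would lie between the two.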